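Which of the two new bonds closes the ring, and at what cost? I start from the drawn structures: `CC(=O)[N-:2][N+:1](C)=[CH2:5].CC(=O)[C:8]#[CH:7]>>CC(=O)[N:2]1[N:1](C)[CH2:5][CH:7]=[C:8]1C(C)=O`. To fix the names, partner A is `[CH2:5]=[N+:1](C)[N-:2]C(C)=O`, which bears N1, N2 and C5, and partner B is `[CH:7]#[C:8]C(C)=O`, which bears C7 and C8. In partner A, C5 is a methylene end double-bonded to the cationic N1, and N2 next to it carries the negative formal charge and an acetyl group. In partner B, C7 is the terminal alkyne carbon with its hydrogen, and C8 bears an acetyl group. Two bonds form: C5-C7 is a new bond, and N2-C8 is a new bond. C5-N1 drops to a single bond. C7-C8 drops to a double bond. The product `CC(=O)C1=CCN(C)N1C(C)=O` holds a five-membered ring.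

Do the two contacts close alike? I look at the saddle point. The optimised structure has C5-C7 at 2.11 Å and N2-C8 at 2.56 Å at the transition state. Lengths of two different kinds of bond are hard to set side by side. I turn to bond orders; the charges are IAO charges and the bond orders are of Wiberg's kind, in the IAO basis. Here the bond order of N2-C8 at the transition state, 0.15, is smaller than that of C5-C7, 0.36. What moves in the imaginary mode? There, of the stretching of the two forming bonds in the imaginary mode, C5-C7 makes up 94%. And the sequence over the whole path? Along the path C5-C7 changes before N2-C8. Is there a stop in between? In the calculation, along the path the bonds change in one stage. Where does the saddle point lie? By the computed path, the saddle point is early.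

Now the height. For what comes next, energies are given in free energy (harmonic, 1 M) at B3LYP-D3(BJ)/def2-SVP in the gas phase, unless something else is named, and a barrier is counted from the separated molecules. The climb comes out as a barrier of 14.2 kcal/mol in free energy (harmonic, 1 M) above the separated molecules at B3LYP-D3(BJ)/def2-SVP in the gas phase. Where does the step end? The ring closure comes with a -50.8 kcal/mol reaction energy in free energy (harmonic, 1 M) between the separate, relaxed molecules of the two sides at B3LYP-D3(BJ)/def2-SVP in the gas phase. On the same geometries the more reliable ωB97M-V/def2-TZVP puts this step's barrier 7.0 kcal/mol higher than B3LYP-D3(BJ)/def2-SVP does.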